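In `C/[C:2](C1CC1)=[S+:8]\[O-:4].COC(=O)[CH:7]=[CH2:1]>>COC(=O)[C@H:7]1[C@:2](C)(C2CC2)[S:8][O:4][CH2:1]1`, the reacting atoms form a ring of five at the saddle point: C2, S8, O4, C1 and C7. As drawn, from left to right, this step is a 1,3-dipolar cycloaddition of a sulfine (a thiocarbonyl oxide) to an alkene.

Start with the structures. C2 carries a methyl group and a cyclopropyl group and is double-bonded to S8, which has a formal positive charge. O4 hangs on S8 with a formal negative charge. In the other partner, `[CH2:1]=[CH:7]C(=O)OC`, the double bond runs from C7, which carries the ester group, to C1, a methylene end. Two bonds form: C2-C7 and O4-C1. In the same step C2-S8 drops to a single bond, and C7-C1 drops to a single bond. The product, `COC(=O)[C@@H:7]1[CH2:1][O:4][S:8][C@@:2]1(C)C1CC1`, has a five-membered ring of C2, S8, O4, C1 and C7, with the ester group on C7 and the methyl and cyclopropyl groups on C2. Its formal charges are gone.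

A chemist planning this addition has three questions. How high is the climb to that saddle point? What is the energy gap between the two sides? How far do those two numbers differ from one level of theory to another?

The saddle point and the minima on both sides were optimised at B3LYP-D3(BJ)/def2-SVP, and each other level here is a single-point energy on those structures. Barriers are counted from the separated molecules; unless something else is named they are given in electronic energy, in the gas phase, at B3LYP-D3(BJ)/def2-SVP. This step's numbers are for its exo transition state. For the step as drawn, the calculation finds a barrier in electronic energy above the separated molecules at B3LYP-D3(BJ)/def2-SVP in the gas phase that comes to 8.9 kcal/mol. Start to finish, the step comes with a reaction energy of -38.4 kcal/mol in electronic energy between the separate, relaxed molecules of the two sides at B3LYP-D3(BJ)/def2-SVP in the gas phase.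

Next comes a change of basis set alone, to B3LYP-D3(BJ)/def2-TZVP. That single point gives a barrier in electronic energy above the separated molecules at B3LYP-D3(BJ)/def2-TZVP//B3LYP-D3(BJ)/def2-SVP in the gas phase that comes to 18.7 kcal/mol. Set against B3LYP-D3(BJ)/def2-SVP, B3LYP-D3(BJ)/def2-TZVP//B3LYP-D3(BJ)/def2-SVP raises the barrier, counted from the separated molecules, by 9.8 kcal/mol, both in electronic energy in the gas phase. For the two sides of the step, the figure is a reaction energy of -20.4 kcal/mol in electronic energy between the separate, relaxed molecules of the two sides at B3LYP-D3(BJ)/def2-TZVP//B3LYP-D3(BJ)/def2-SVP in the gas phase.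

Then the basis set of the optimisation returns with a change of method, to ωB97X-D/def2-SVP. Here the step has a barrier in electronic energy above the separated molecules at ωB97X-D/def2-SVP//B3LYP-D3(BJ)/def2-SVP in the gas phase that comes to 14.4 kcal/mol. Set against B3LYP-D3(BJ)/def2-SVP, ωB97X-D/def2-SVP//B3LYP-D3(BJ)/def2-SVP raises the barrier, counted from the separated molecules, by 5.5 kcal/mol, both in electronic energy in the gas phase. The two sides of the step stand apart by a reaction energy of -44.2 kcal/mol in electronic energy between the separate, relaxed molecules of the two sides at ωB97X-D/def2-SVP//B3LYP-D3(BJ)/def2-SVP in the gas phase. Outside that comparison, ωB97M-V/def2-TZVP, which benchmarks usually find more accurate, gives this step a barrier of 20.6 kcal/mol and a reaction energy of -31.2 kcal/mol on the same geometries.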